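In `[H]/N=[CH:1]/[C:8](O)=[C:4]=C>>C=[CH:4][C:8](O)=[C:1]=N` a hydroxyl group sits on C8, the carbon between C1 and C4, an imine nitrogen sits on C1, and a methylene end sits on C4 through a double bond. A carbon-hydrogen bond forms, a carbon-hydrogen bond breaks, a carbon-carbon single bond becomes a double bond and a carbon-carbon double bond becomes a single bond: this step and the other members of its class, steps that start from one molecule, taken from a public data set and computed anew, share this pattern of bonds. Membership goes by the changing bonds and by which of them share an atom, not by what else the molecule bears; the largest member has 8 non-hydrogen atoms. The reactant is an open chain of four carbons capped by nitrogen, with the hydroxyl oxygen as its one branch. C1 is the imine carbon: it carries H1, a double bond to the nitrogen, which bears a hydrogen of its own, and a single bond to C8. C8 and C4 belong to an allene unit, with C4 as its middle carbon, doubly bonded on both sides and bearing no hydrogen. H1 is the atom that changes its partner: C1-H1 breaks and C4-H1 forms. In the same step, C8-C1 rises to a double bond and C8-C4 drops to a single bond. At the saddle point the reacting atoms C1, C8, C4 and H1 form a ring of four atoms. New in the product is a ketenimine unit: C1, now bearing no hydrogen, is doubly bonded to C8 and to the nitrogen. C4 now bears the former H1, and with the methylene end it makes a vinyl group on C8. In this class one molecule passes through the saddle point; its barriers here are measured from the minimum at the reactant end of the path, at B3LYP-D3(BJ)/def2-SVP, on that level's own geometries and harmonic frequencies, the gas ideal at 1 atm, 298.15 K. From electronic to Gibbs free energy a barrier adds three changes: zero-point energy, thermal enthalpy, and entropy times minus the temperature. This step's barrier goes from 60.8 kcal/mol in electronic energy to 56.9 kcal/mol in free energy: by -3.9 kcal/mol. Over 194 counted steps of the class: a median correction of -3.8 kcal/mol, -4.5 kcal/mol to -2.9 kcal/mol for four in five; this step's correction lies inside that range. For a further step of the class: its electronic barrier less 3.8 kcal/mol, margin 0.9 kcal/mol: enough in at least four of five counted steps. Checked on this step itself: 57.0 kcal/mol from the rule, 56.9 kcal/mol from the calculation, a distance of 0.1 kcal/mol, inside the margin.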